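A: Here is the step as drawn: `C/[C:2]([CH3:4])=[C:9](\C)[C:6](c1c(F)c(F)c(F)c(F)c1F)=[O:1]>>C[C:2](=[CH2:4])/[C:9](C)=[C:6](/c1c(F)c(F)c(F)c(F)c1F)[OH:1]`. C6 carries the carbonyl oxygen O1 and a pentafluorophenyl ring. Next to it, C9 carries a methyl group and is double-bonded to C2, and C2 carries two methyl groups. One of those two is C4, which holds H4.

B: Which bonds change, going by the two drawings?

A: H4 moves from C4 to O1, so the H4-C4 bond breaks and the H4-O1 bond forms. C4-C2 rises to a double bond, and so does C9-C6. C2-C9 drops to a single bond, and so does C6-O1.

A: As drawn, from left to right, this step is a [1,5] sigmatropic shift of hydrogen from a methyl group, cis to the carbonyl group, to the oxygen of an enone or enal, giving a dienol.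

B: How high is the saddle point of this step? And which number do we call the barrier: which kind of energy, counted from where, and at which level?

A: Let us fix a convention for a start: unless something else is named, barriers are counted from the reactant at its lowest located minimum and given in electronic energy, in the gas phase, at ωB97M-V/def2-TZVP//B3LYP-D3(BJ)/def2-SVP. On that convention the calculation finds a barrier that comes to 29.0 kcal/mol above the reactant at its lowest located minimum, in electronic energy at ωB97M-V/def2-TZVP//B3LYP-D3(BJ)/def2-SVP in the gas phase.

B: What happens with zero-point energy?

A: That version of the number is a barrier that comes to 26.3 kcal/mol above the reactant at its lowest located minimum, in electronic energy with zero-point energy at ωB97M-V/def2-TZVP//B3LYP-D3(BJ)/def2-SVP in the gas phase.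

B: And enthalpy?

A: The enthalpy version is a barrier that comes to 25.7 kcal/mol above the reactant at its lowest located minimum, in enthalpy at ωB97M-V/def2-TZVP//B3LYP-D3(BJ)/def2-SVP in the gas phase.

B: Free energy next?

A: The harmonic treatment brings a barrier that comes to 27.5 kcal/mol above the reactant at its lowest located minimum, in free energy (harmonic, 1 atm) at ωB97M-V/def2-TZVP//B3LYP-D3(BJ)/def2-SVP in the gas phase. The treatment of low modes after Grimme brings a barrier that comes to 27.2 kcal/mol above the reactant at its lowest located minimum, in free energy (low modes after Grimme, 1 atm) at ωB97M-V/def2-TZVP//B3LYP-D3(BJ)/def2-SVP in the gas phase.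

B: What about the standard state?

A: For a dissolved species, the standard state of a free energy is the reference concentration, unit molarity, at which that free energy is quoted. With that reference, the harmonic treatment brings a barrier that comes to 27.5 kcal/mol above the reactant at its lowest located minimum, in free energy (harmonic, 1 M) at ωB97M-V/def2-TZVP//B3LYP-D3(BJ)/def2-SVP in the gas phase. The Grimme treatment brings a barrier that comes to 27.2 kcal/mol above the reactant at its lowest located minimum, in free energy (low modes after Grimme, 1 M) at ωB97M-V/def2-TZVP//B3LYP-D3(BJ)/def2-SVP in the gas phase.

B: Now hold the geometries and change the level. What does each level give?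

A: Keeping the structures of the saddle point and of the minima on both sides as B3LYP-D3(BJ)/def2-SVP gave them, the barrier in electronic energy above the reactant at its lowest located minimum in the gas phase is 26.0 kcal/mol at B3LYP-D3(BJ)/def2-SVP, 29.0 kcal/mol at M06-2X/6-311+G(d,p), 24.4 kcal/mol at PBE0-D3(BJ)/def2-SVP, 28.9 kcal/mol at ωB97X-D/def2-TZVP and 29.0 kcal/mol at ωB97M-V/def2-TZVP.

B: And each one against the level of the geometries?

A: Taking them in turn, going from B3LYP-D3(BJ)/def2-SVP to M06-2X/6-311+G(d,p)//B3LYP-D3(BJ)/def2-SVP, in electronic energy in the gas phase, raises the barrier, counted from the reactant at its lowest located minimum, by 3.0 kcal/mol. Then, going from B3LYP-D3(BJ)/def2-SVP to PBE0-D3(BJ)/def2-SVP//B3LYP-D3(BJ)/def2-SVP, in electronic energy in the gas phase, lowers the barrier, counted from the reactant at its lowest located minimum, by 1.6 kcal/mol. Finally, going from B3LYP-D3(BJ)/def2-SVP to ωB97X-D/def2-TZVP//B3LYP-D3(BJ)/def2-SVP, in electronic energy in the gas phase, raises the barrier, counted from the reactant at its lowest located minimum, by 2.9 kcal/mol.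

B: Where does the step lead?

A: The step carries a reaction energy of 9.1 kcal/mol between the minima at the two ends of the path, in electronic energy at B3LYP-D3(BJ)/def2-SVP in the gas phase. It also carries a reaction energy of 7.5 kcal/mol between the minima at the two ends of the path, in electronic energy at ωB97M-V/def2-TZVP//B3LYP-D3(BJ)/def2-SVP in the gas phase.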